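What did the forecaster have in front of it? The structures, the bonds that change, the level, the medium and the question. What did it lack? Every number of the calculation. I start from the same drawing: `F[C:7][F:3].COC(=O)OC(C)(C)[C:9]#[CH:1]>>COC(=O)OC(C)(C)[C:9]1=[CH:1][C@@:7]1(F)[F:3]`. As drawn, from left to right, this step is an addition of a singlet carbene to an alkyne (a cyclopropene forms). Partner A is `F[C:7][F:3]`, which bears F3 and C7, and partner B is `[CH:1]#[C:9]C(C)(C)OC(=O)OC`, which bears C1 and C9.

I read the structures. C7 carries two fluorines and nothing else. C1 is the terminal carbon of the triple bond. C9 is the inner one, and it is joined to a quaternary carbon that bears two methyl groups and the carbonate group. C7-C1 and C7-C9 are the two bonds that form. C1-C9 is drawn triple on the left and double on the right. The product holds a three-membered ring.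

Now I retell the forecast. The forecaster reasoned that the fluorine lone pairs would feed the empty p orbital on C7. Partner A would then be less hungry for electrons than a bare methylene. The forecaster thought its additions would carry a real barrier. It reasoned that partner B should be a poor match for an electrophilic carbene, because a triple bond would hold its pi electrons tightly. The forecaster thought the carbonate group would withdraw electron density and nudge the barrier up further. The forecaster judged that the climb from a weakly bound complex would be a real one.

The approach was expected to be asymmetric. The empty p orbital of C7 should reach most strongly for the terminal carbon C1. C9 would then carry the developing positive character. The neighbouring quaternary carbon could share it. C7-C1 should be clearly the shorter distance at the transition state, and C7-C9 should trail it. Both distances were expected to stay long against the final ring bonds. The triple bond was expected to stay close to intact. So the forecaster concluded that the transition state would be early.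

I turn to the calculation and begin with the path as a whole. Along the path the bonds change in one stage.

How high is the climb? Barriers are counted from the complex of the two partners; unless something else is named they are given in enthalpy, in the gas phase, at ωB97M-V/def2-TZVP//B3LYP-D3(BJ)/def2-SVP. The calculation gives a 13.6 kcal/mol barrier in enthalpy above the complex of the two partners at ωB97M-V/def2-TZVP//B3LYP-D3(BJ)/def2-SVP in the gas phase. The blind forecast of 17.0 kcal/mol for the barrier in enthalpy above the complex of the two partners at ωB97M-V/def2-TZVP//B3LYP-D3(BJ)/def2-SVP in the gas phase came out 3.4 kcal/mol too high.

I go to the geometry of the saddle point now, one bond at a time. The terminal carbon comes up for inspection here. The optimised structure has C7-C1 measuring 2.57 Å at the transition state. The forecast of 2.05 Å for C7-C1 came out 0.52 Å too short.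

I move to the inner carbon. Its contact with the carbene carbon stands at C7-C9 measuring 1.96 Å. The forecast of 2.45 Å for C7-C9 came out 0.49 Å too long.

Where does the path end? The finished ring has C7-C1 measuring 1.45 Å at the product end of the path and C7-C9 measuring 1.45 Å. The step as a whole carries a -47.1 kcal/mol reaction energy in enthalpy between the minima at the two ends of the path at ωB97M-V/def2-TZVP//B3LYP-D3(BJ)/def2-SVP in the gas phase.

Back to the saddle point, and to its motion. The calculation characterises it by a single imaginary frequency of 363i cm-1. C7-C1 makes up 23% of the stretching of the two forming bonds in the imaginary mode, and C7-C9 makes up 77% of the stretching of the two forming bonds in the imaginary mode.

I need bond orders and charges for the rest. Bond orders are Wiberg bond orders in the IAO basis and charges are IAO charges, at B3LYP-D3(BJ)/def2-SVP. I take the charge on each partner to begin with. Partner A has taken up 0.09 e of charge at the transition state, and partner B has given up 0.09 e of charge at the transition state.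

How far have the bonds come? The saddle point shows a C7-C1 bond order of 0.34 at the transition state and a C7-C9 bond order of 0.41. The old triple bond stands at a C1-C9 bond order of 2.49. C7-C1 has covered 32% of the way to its product bond order, and C7-C9 has covered 40% of the way to its product bond order. The two forming bonds have made 36% of their change in bond order on average. The pair shows a synchronicity of 0.89 at the transition state. The blind forecast that the transition state would be early holds: this is an early transition state.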